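Here is `Cc1cc[c:6]([CH3:7])[c:5](-[c:2]2[n:1](C)nc(-c3ccc(O)cc3)[cH:4]2)[cH:8]1`, case A. Walk in from the hydroxy group: it sits on a benzene ring, and opposite it that ring is bonded to a five-membered ring holding two adjacent nitrogens. Go round that ring past C4 to C2, and C2 is bonded to C5 of a second benzene ring carrying two methyl groups.

Now `C[C@@]1(c2c(O)c[c:14](C)[c:15](-[c:9]3[c:13]([CH3:11])cc(O)c([C@]4(C)CC[C@@H]5C[C@@]54C)[cH:16]3)[cH:10]2)CC[C@@H]2C[C@@]21C`, case B. Start at the far end, a five-membered ring fused to a three-membered ring, with a methyl group on each of two neighbouring carbons. One of those carbons is bonded to a benzene ring that also bears a hydroxy group and a methyl group. That ring reaches through C15-C9 to a second benzene ring with the same set of groups.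

Both moving bonds are single bonds between ring carbons, with a methyl-bearing benzene ring at C5 in case A and at C15 in case B.

Each shows the passage of two linked aromatic rings through a common plane.

They part at the partner ring: in case A it is five-membered with nitrogen beside the bond, and in case B it is another benzene ring.

A neural network potential named OrbMol v2 produced the coordinates and energies.

Take the first drawing. Of the four atoms beside the axis of case A, C6 bears a methyl group, C8 bears a hydrogen, N1 bears a methyl group and C4 bears a hydrogen. At the saddle point C6 of case A faces C4 and C8 faces N1. The twist about C5-C2 of case A reads 0° at the transition state, against about 65° in the form it leaves and about 60° in the form it reaches. Where C6 of case A passes C4, H7···H4 closes to 2.04 Å in the transition structure.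

The potential imitates ωB97M-V/def2-TZVPD.

Turn to the second drawing. Next to the axis of case B, C13 bears a methyl group, C16 bears a hydrogen, C14 bears a methyl group and C10 bears a hydrogen. At the saddle point C13 of case B faces C10 and C16 faces C14. At the transition state the twist about C9-C15 of case B comes to 1°; it is about 65° in the form it leaves and about 70° in the form it reaches. At the saddle point, where C13 of case B meets C10, H11···H10 is down to 1.88 Å.

Counting starts at the starting minimum, in gas-phase electronic energy.

The two paths give a saddle point 7.9 kcal/mol above the start for case A and a climb of 16.7 kcal/mol to the saddle point for case B.

Each barrier comes from one starting conformer only.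

The end minus the start of case A comes to 0.0 kcal/mol, and the two count as level.

Each molecule has one located transition state here, and more may exist.

The end of case B lies at 0.4 kcal/mol against the start, which counts as level.

From case A to case B the barrier goes up by 8.8 kcal/mol.

Away from the moving bond, case A carries a phenol at its far end, and case B carries a fused ring system on each benzene ring.

These are different molecules, so a gap in barrier need not come from the axis alone.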